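Let us start with what the forecaster had on the board and what it lacked. It had the two drawn structures, the list of bonds that change, the method and the medium. It had no energy, no length and no bond order from the calculation.

The reactant is `C[N:1]1C[C@@H:9]([C:5](=O)O)[C:7]1=O`, a four-membered lactam ring that carries a methyl group on N1 and a carboxylic acid group, through C5, on C9. The product is `C[N:1](C[CH:9]=[C:7]=O)[C:5](=O)O`, an open chain. Reading one against the other, we see that C9-C5 breaks, N1-C7 breaks, and N1-C5 forms. The acid carbon ends up on nitrogen, and the C9 and C7 atoms end up in a ketene arm.

Now the reasoning from the structures alone. The forecaster pictured the ring opening while the nitrogen lone pair catches the departing carboxyl carbon. It reasoned that this lone pair is tied up with the lactam carbonyl, so that it should attack C5 only reluctantly. The forecaster judged the carboxyl carbon to be a weak partner for that attack. It thought that three bonds reorganising at once with poor orbital alignment should cost a very high barrier. The forecaster assumed that making a ketene and a carbamic acid out of a lactam costs energy, so the saddle point should lie on the product side. From that it expected the forming N1-C5 contact to be still long and the N1-C7 bond to be strongly stretched.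

We turn to the computed saddle point, where the reacting atoms N1, C5, C9 and C7 make a ring of four atoms. We take the new bond as our entry. The optimised structure has an N1-C5 distance of 1.65 Å at the transition state, on the way to an N1-C5 distance of 1.37 Å at the product end of the path. The blind forecast of 2.05 Å for N1-C5 at the transition state was 0.40 Å too long.

Next we look at the amide bond of the ring. It starts from an N1-C7 distance of 1.37 Å at the reactant end of the path, and at the top of the path we find an N1-C7 distance of 1.64 Å at the transition state. On this bond, the forecast of 2.00 Å for N1-C7 was 0.36 Å too long.

The third bond, the one that lets the acid carbon go, begins with a C9-C5 distance of 1.51 Å at the reactant end of the path and reaches a C9-C5 distance of 1.92 Å at the transition state. The motion across the top is marked by a single imaginary frequency of 491i cm-1, and of the stretching of the three forming and breaking bonds in the imaginary mode, C9-C5 makes up 60%.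

How far have the bonds come? A word on terms before we answer: by bond order is meant the Wiberg bond order in the IAO basis, by charge the IAO charge, at B3LYP-D3(BJ)/def2-SVP. For the forming bond, N1-C5 has made 54% of its change in bond order at the transition state. For the two breaking bonds, C9-C5 has made 48% of its change in bond order, and N1-C7 has made 44% of its change in bond order. In the mean, the three forming and breaking bonds have made 49% of their change in bond order on average. As to where the saddle point sits, the blind forecast that the transition state would be late does not hold: the saddle point is central.

That leaves the height of the climb, and for that we need a convention: barriers are counted from the minimum at the reactant end of the path; unless something else is named they are given in electronic energy, in the gas phase, at ωB97M-V/def2-TZVP//B3LYP-D3(BJ)/def2-SVP. Across the whole step we have a reaction energy in electronic energy between the minima at the two ends of the path at ωB97M-V/def2-TZVP//B3LYP-D3(BJ)/def2-SVP in the gas phase that comes to 8.7 kcal/mol. For the climb itself the calculation gives a 73.7 kcal/mol barrier in electronic energy above the minimum at the reactant end of the path at ωB97M-V/def2-TZVP//B3LYP-D3(BJ)/def2-SVP in the gas phase. Against that number, the blind forecast of 50.0 kcal/mol for the barrier in electronic energy above the minimum at the reactant end of the path at ωB97M-V/def2-TZVP//B3LYP-D3(BJ)/def2-SVP in the gas phase was 23.7 kcal/mol too low.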